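In `C[CH:3]=[N+:2]=[N-:7].COC(=O)[C:9]#[N:1]>>COC(=O)[C:9]1=[N:1][N:7]=[N:2][C@@H:3]1C` the bonds to be made are C3-C9 and N7-N1, and no bond is broken outright. As drawn, from left to right, this step is a 1,3-dipolar cycloaddition of a diazo compound to a nitrile.

The diazo compound `C[CH:3]=[N+:2]=[N-:7]` is diazoethane. Its reacting unit is the three-atom chain of C3, N2 and N7. C3 bears a methyl group and one hydrogen, and a double bond joins it to N2. N2 carries the formal positive charge and the terminal atom N7 the formal negative charge, and N2-N7 is drawn as a double bond. The nitrile `COC(=O)[C:9]#[N:1]` is methyl cyanoformate. Its cyano carbon C9 bears the ester group directly, the ester oxygen carries a methyl group, and a triple bond joins C9 to N1, which has no other substituent.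

The carbon end of the diazo compound, C3, binds the carbon of the nitrile, C9, and the nitrogen end, N7, binds N1. C9-N1 drops to a double bond and C3-N2 drops to a single bond. N2-N7 is drawn as a double bond on both sides of the arrow, and the formal charges on N2 and N7 are absent from the drawing of the product.

The product `COC(=O)[C:9]1=[N:1][N:7]=[N:2][C@@H:3]1C` holds a new five-membered ring of two carbons and three nitrogens, closed by C3-C9 and N7-N1. C3, now a stereocentre drawn with one configuration, bears the methyl group and one hydrogen, and C9 bears the ester group on the neighbouring ring atom.

Electronic energies in the gas phase, barriers from the separated molecules; both levels on geometries from B3LYP-D3(BJ)/def2-SVP. This step's barrier is 11.4 kcal/mol at M06-2X/def2-TZVP and 10.2 kcal/mol at ωB97M-V/def2-TZVP: it moves by -1.2 kcal/mol. Of its class 47 steps are computed alike: for them that move has a median of -1.8 kcal/mol, and eight of ten lie between -2.9 kcal/mol and -1.0 kcal/mol: this step lies inside that span. In eight of ten or more of these steps the class's median, added to the barrier at M06-2X/def2-TZVP, gave the barrier at ωB97M-V/def2-TZVP to within 1.1 kcal/mol: on a next step of the class computed alike allow for that much. For this step the sum is 9.6 kcal/mol and the barrier at ωB97M-V/def2-TZVP 10.2 kcal/mol: 0.6 kcal/mol apart, within the allowance; with nothing added the two barriers lie 1.2 kcal/mol apart; this step is one of the 47 steps counted.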